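`N#Cc1ccc([C@H:5]2[CH:8]=[CH:4][CH2:9][CH:10]=[CH:3]2)cc1`

Which bonds change in this step, and what sits at the atoms that react?

Take the reacting carbons one at a time. C5 carries H5 and a para-cyanophenyl group, and it stands between the alkene carbons C8 and C3; C9 carries H9 and another hydrogen, and it stands between the alkene carbons C4 and C10. The step as drawn is `N#Cc1ccc([C@H:5]2[CH:8]=[CH:4][CH2:9][CH:10]=[CH:3]2)cc1>>N#Cc1ccc(-[c:5]2[cH:8][cH:4][cH:9][cH:10][cH:3]2)cc1.[H][H]`. As drawn, from left to right, this step is a loss of dihydrogen from a cyclohexa-1,4-diene to an arene.

The reactant holds a six-membered ring, in the order C5, C8, C4, C9, C10, C3, with double bonds at C8-C4 and C10-C3. H5-C5 breaks, C9-H9 breaks, and H5-H9 forms, which gives dihydrogen as one product. The other product holds two benzene rings joined by a single bond at C5, with the cyano group para to that bond on one ring. C5-C8, C5-C3, C4-C9 and C9-C10, single as drawn in the reactant, gain double-bond character, and C8-C4 and C10-C3, double as drawn there, become ring bonds of the new benzene ring.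

The barriers told here are electronic energies, all at B3LYP-D3(BJ)/def2-SVP; no structure was relaxed in a solvent model: each such model acts on the gas-phase geometries as they are; barriers are heights above the reactant at its lowest located minimum. This step's barrier is 45.4 kcal/mol in the gas phase and 45.1 kcal/mol in a conductor-like polarizable continuum model of acetonitrile: a change of -0.3 kcal/mol. With 117 steps of this class counted, a median shift of -0.3 kcal/mol is found, and a span of -0.5 kcal/mol to -0.1 kcal/mol for eight of ten; this step belongs to those counted and lies within that span. If a further step of this class is in question, the class's rule gives that step's barrier in the conductor-like model of acetonitrile as the one in the gas phase less 0.3 kcal/mol, plus or minus 0.2 kcal/mol, the farthest that the span runs from its median; no error of a continuum model is in that margin, only the spread of the shift; more than half of the median shift is margin here (0.2 kcal/mol of 0.3 kcal/mol): the direction carries to a further step, the size much less so. For the step at hand, 45.4 kcal/mol less 0.3 kcal/mol gives 45.1 kcal/mol, the very value computed in the conductor-like model of acetonitrile, to the tenth; the barrier in the gas phase, left as it is, lies 0.3 kcal/mol from the value computed in the conductor-like model of acetonitrile.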